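`COC(=O)C[N:9]=[N+:2]=[N-:8].C1COC([C:6]#[CH:7])O1`

The ring in which the bonds change has five atoms, N9, N2, N8, C6 and C7, and I read it off the step `COC(=O)C[N:9]=[N+:2]=[N-:8].C1COC([C:6]#[CH:7])O1>>COC(=O)C[n:9]1[n:2][n:8][c:6](C2OCCO2)[cH:7]1`. The step drawn here, read from left to right, is a 1,3-dipolar cycloaddition of an azide to an alkyne. Partner A is `COC(=O)C[N:9]=[N+:2]=[N-:8]`, which bears N2, N8 and N9, and partner B is `[CH:7]#[C:6]C1OCCO1`, which bears C6 and C7.

I start with what the drawing tells me. N9 is the azide end that carries the methylene group, and beyond that methylene sits the ester group. N8 is the terminal nitrogen, bonded only to N2. C7 is the alkyne end with the hydrogen. C6 is the other alkyne carbon, and it bears a saturated ring with two oxygen atoms. Now I pair the ends. N9 meets C7, and N8 meets C6. Two bonds form: N9-C7 and N8-C6. C7-C6 is drawn triple in partner B and stands as a ring bond in the product. The two ends of partner B carry different groups, and the two ends of partner A do too. That gives me my questions. How long are the new bonds at the transition state? Which of them has come further? Does charge pass from one partner to the other on the way? How high is the barrier, and where does the step end?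

Lengths come first. The optimised saddle structure has N9-C7 at 2.19 Å and N8-C6 at 2.19 Å at the transition state. Beside them I set the finished ring, with N9-C7 measuring 1.36 Å at the product end of the path and N8-C6 measuring 1.36 Å.

Now I turn to how far each bond has come. Bond orders are Wiberg bond orders in the IAO basis and charges are IAO charges, at B3LYP-D3(BJ)/def2-SVP. At the saddle point I find a bond order of 0.28 for N9-C7 at the transition state and a bond order of 0.28 for N8-C6. The bonds already in place stand at a bond order of 1.44 for N9-N2, a bond order of 2.15 for N2-N8 and a bond order of 2.55 for C7-C6. N9-C7 has covered 22% of the way to its product bond order, and N8-C6 has covered 21% of the way to its product bond order. At the transition state, N9-C7 and N8-C6 are about equally far along. I follow the same pair along the whole path. Along the path N9-C7 and N8-C6 change together, with a synchronicity of 0.98 at the transition state. The path runs in one stage, and the transition state is early.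

Next comes the charge question. The two partners carry a net charge of 0.01 e on partner A at the transition state and a net charge of -0.01 e on partner B at the transition state.

That settled, I take the height. Here the level is ωB97M-V/def2-TZVP//B3LYP-D3(BJ)/def2-SVP in the gas phase, energies are told in electronic energy and a barrier is measured from the complex of the two partners, save where something else is named. The climb comes out as a barrier of 23.1 kcal/mol in electronic energy above the complex of the two partners at ωB97M-V/def2-TZVP//B3LYP-D3(BJ)/def2-SVP in the gas phase. One question remains: where does the step end? The step ends with a reaction energy of -71.9 kcal/mol in electronic energy between the minima at the two ends of the path at ωB97M-V/def2-TZVP//B3LYP-D3(BJ)/def2-SVP in the gas phase.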